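In `COC[N:6]=[N+:2]=[N-:8].FC(F)(F)OC[C:3]#[CH:1]>>COC[n:6]1[n:2][n:8][c:3](COC(F)(F)F)[cH:1]1`, N6 carries the methoxymethyl group and N8 is the terminal nitrogen of the azide, with N2 between them. On the other partner, C3 carries a methylene that bears the trifluoromethoxy group, and C1 carries one hydrogen. As drawn, from left to right, this step is a 1,3-dipolar cycloaddition of an azide to an alkyne. Two new bonds form, N6-C1 and N8-C3. The product `COCn1cc(COC(F)(F)F)nn1` holds a five-membered ring of three nitrogens and two carbons.

What can the structures alone say about the energy of this step? The forecaster reasoned that the azide would have to bend and the alkyne would have to distort before the new bonds could form. The forecaster thought the distant trifluoromethoxy group would trim that cost only slightly. The forecaster also reasoned that two strong sigma bonds and an aromatic ring should carry the reaction downhill.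

Energies are given in electronic energy at ωB97M-V/def2-TZVP//B3LYP-D3(BJ)/def2-SVP in the gas phase and a barrier is counted from the separated molecules, unless something else is named. For the climb to the saddle point, the calculation gives a 16.6 kcal/mol barrier in electronic energy above the separated molecules at ωB97M-V/def2-TZVP//B3LYP-D3(BJ)/def2-SVP in the gas phase. The blind forecast of 25.0 kcal/mol for the barrier in electronic energy above the separated molecules at ωB97M-V/def2-TZVP//B3LYP-D3(BJ)/def2-SVP in the gas phase turned out 8.4 kcal/mol too high.

The separated molecules are one starting point for the count, and the complex that the two partners form is a second. The same saddle point also stands at a 21.9 kcal/mol barrier in electronic energy above the complex of the two partners at ωB97M-V/def2-TZVP//B3LYP-D3(BJ)/def2-SVP in the gas phase. The distance between the two zeros can be read as well at the level of the geometries. Counted from the complex of the two partners the barrier in electronic energy at B3LYP-D3(BJ)/def2-SVP in the gas phase is 8.4 kcal/mol higher than counted from the separated molecules. Keep basis-set superposition in mind: with a double-zeta basis, partners that sit close use each other's basis functions, so the complex and the saddle point both come out a few kcal/mol too low relative to the separated molecules.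

Now the level of theory, with every structure held fixed. On the geometries optimised at B3LYP-D3(BJ)/def2-SVP, the saddle point's and those of the minima on both sides, the barrier in electronic energy above the separated molecules in the gas phase comes to 11.0 kcal/mol at B3LYP-D3(BJ)/def2-SVP, 16.3 kcal/mol at M06-2X/6-311+G(d,p), 10.7 kcal/mol at PBE0-D3(BJ)/def2-SVP, 18.6 kcal/mol at ωB97X-D/def2-TZVP and 16.6 kcal/mol at ωB97M-V/def2-TZVP. Each of these values can then be set against the level that produced the geometries. In electronic energy in the gas phase, the change from B3LYP-D3(BJ)/def2-SVP to M06-2X/6-311+G(d,p)//B3LYP-D3(BJ)/def2-SVP raises the barrier, counted from the separated molecules, by 5.3 kcal/mol. In electronic energy in the gas phase, the change from B3LYP-D3(BJ)/def2-SVP to ωB97X-D/def2-TZVP//B3LYP-D3(BJ)/def2-SVP raises the barrier, counted from the separated molecules, by 7.6 kcal/mol. In electronic energy in the gas phase, the change from B3LYP-D3(BJ)/def2-SVP to PBE0-D3(BJ)/def2-SVP//B3LYP-D3(BJ)/def2-SVP moves the barrier, counted from the separated molecules, by 0.3 kcal/mol: the two values count as about the same.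

Two solvents, each in two continuum models, come last. The barrier, counted from the separated molecules, rises by 2.0 kcal/mol on the way from the gas phase into a conductor-like polarizable continuum model of acetonitrile, at B3LYP-D3(BJ)/def2-SVP, in electronic energy, while the barrier, counted from the separated molecules, moves by 0.6 kcal/mol on the way from the gas phase into the SMD (solvation model based on density) continuum model of acetonitrile, at B3LYP-D3(BJ)/def2-SVP, in electronic energy: the two values count as about the same. The other solvent comes next. The barrier, counted from the separated molecules, rises by 1.2 kcal/mol on the way from the gas phase into a conductor-like polarizable continuum model of toluene, at B3LYP-D3(BJ)/def2-SVP, in electronic energy, while the barrier, counted from the separated molecules, moves by 0.4 kcal/mol on the way from the gas phase into the SMD (solvation model based on density) continuum model of toluene, at B3LYP-D3(BJ)/def2-SVP, in electronic energy: the two values count as about the same.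

What remains is where the step leads. The step has a reaction energy that comes to -77.1 kcal/mol in electronic energy between the separate, relaxed molecules of the two sides at ωB97M-V/def2-TZVP//B3LYP-D3(BJ)/def2-SVP in the gas phase. The blind forecast of -63.0 kcal/mol for the reaction energy in electronic energy between the separate, relaxed molecules of the two sides at ωB97M-V/def2-TZVP//B3LYP-D3(BJ)/def2-SVP in the gas phase turned out 14.1 kcal/mol too high. The path shows a reaction energy that comes to -69.9 kcal/mol in electronic energy between the minima at the two ends of the path at ωB97M-V/def2-TZVP//B3LYP-D3(BJ)/def2-SVP in the gas phase. The path also shows a reaction energy that comes to -67.6 kcal/mol in electronic energy between the minima at the two ends of the path at B3LYP-D3(BJ)/def2-SVP in the gas phase.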